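`COC(=O)[C:9](/[CH:7]=[CH:2]/CC(C)C)=[N+:6]=[N-:4]`

C9 carries three things: the methyl ester group, C7 and the diazo unit, in which N6 is the inner nitrogen and N4 the terminal one. N6 bears the formal positive charge and N4 the formal negative charge. C7 holds one hydrogen and is doubly bonded to C2, which bears one hydrogen and an isobutyl group. The reaction as drawn is `COC(=O)[C:9](/[CH:7]=[CH:2]/CC(C)C)=[N+:6]=[N-:4]>>COC(=O)[C:9]1=[CH:7][C@H:2](CC(C)C)[N:4]=[N:6]1`. As drawn, from left to right, this step is a 1,5-electrocyclisation of a vinyldiazo compound to a 3H-pyrazole. C2-N4 forms in this step, while C2-C7 and N6-C9 drop to single bonds and C7-C9 rises to a double bond. C2 becomes tetrahedral and is a stereocentre in the drawn product. That product carries a five-membered ring.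

From the structures one would expect the ester group to matter for the climb. The forecaster reasoned that the ester would stabilise the reactant by delocalising negative charge at C9. That stabilisation should make the diazo compound tame and costly to distort. The forecaster pictured electron flow from the alkene end toward the diazo end, and it thought the ester would support that flow. The forecaster expected the stabilising ester to push the barrier up. For the reaction energy, the forecaster reasoned that a new carbon-nitrogen sigma bond and the loss of a high-energy diazo unit would pay for the step. A conjugated ring should add to that gain, but the gain was expected to stay limited. The step was expected to run clearly downhill.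

How high the saddle point lies is the next question. For the numbers that follow, unless something else is named, an energy here is an electronic energy at ωB97M-V/def2-TZVP on geometries from B3LYP-D3(BJ)/def2-SVP in the gas phase, and a barrier is counted from the minimum at the reactant end of the path. The calculation finds for the step a barrier in electronic energy above the minimum at the reactant end of the path at ωB97M-V/def2-TZVP//B3LYP-D3(BJ)/def2-SVP in the gas phase that comes to 28.3 kcal/mol. The blind forecast of 24.0 kcal/mol for the barrier in electronic energy above the minimum at the reactant end of the path at ωB97M-V/def2-TZVP//B3LYP-D3(BJ)/def2-SVP in the gas phase came out 4.3 kcal/mol too low.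

The other kinds of energy can now be taken in turn. With zero-point energy included, the step has a barrier in electronic energy with zero-point energy above the minimum at the reactant end of the path at ωB97M-V/def2-TZVP//B3LYP-D3(BJ)/def2-SVP in the gas phase that comes to 27.5 kcal/mol. The enthalpy scale shows a barrier in enthalpy above the minimum at the reactant end of the path at ωB97M-V/def2-TZVP//B3LYP-D3(BJ)/def2-SVP in the gas phase that comes to 26.8 kcal/mol. The free energy of activation is the Gibbs energy of the saddle point minus that of the reactant minimum, the quantity that transition-state theory ties to a rate constant. The harmonic treatment gives a barrier in free energy (harmonic, 1 atm) above the minimum at the reactant end of the path at ωB97M-V/def2-TZVP//B3LYP-D3(BJ)/def2-SVP in the gas phase that comes to 28.3 kcal/mol. The low modes after Grimme give a barrier in free energy (low modes after Grimme, 1 atm) above the minimum at the reactant end of the path at ωB97M-V/def2-TZVP//B3LYP-D3(BJ)/def2-SVP in the gas phase that comes to 28.2 kcal/mol. A change of standard state gives a barrier in free energy (harmonic, 1 M) above the minimum at the reactant end of the path at ωB97M-V/def2-TZVP//B3LYP-D3(BJ)/def2-SVP in the gas phase that comes to 28.3 kcal/mol and a barrier in free energy (low modes after Grimme, 1 M) above the minimum at the reactant end of the path at ωB97M-V/def2-TZVP//B3LYP-D3(BJ)/def2-SVP in the gas phase that comes to 28.2 kcal/mol.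

The step ends in the ring. The calculation reaches a reaction energy in electronic energy between the minima at the two ends of the path at B3LYP-D3(BJ)/def2-SVP in the gas phase that comes to 1.8 kcal/mol. The step closes with a reaction energy in electronic energy between the minima at the two ends of the path at ωB97M-V/def2-TZVP//B3LYP-D3(BJ)/def2-SVP in the gas phase that comes to -5.4 kcal/mol. The blind forecast of -21.0 kcal/mol for the reaction energy in electronic energy between the minima at the two ends of the path at ωB97M-V/def2-TZVP//B3LYP-D3(BJ)/def2-SVP in the gas phase came out 15.6 kcal/mol too low.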